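The forecaster thought of the oxygen anion at once on seeing this: `o1c(nc(-c2ncc3cccnc3[c:8]2[O-:3])n1)Cc1ccccc1.c1c(ccc([CH2:2][Br:4])c1)F>>c1(ccc(cc1)F)[CH2:2][O:3][c:8]1c(-c2noc(Cc3ccccc3)n2)ncc2cccnc12.[Br-:4]`. The step is a substitution of halide by an aryloxide.

I read the drawing myself and commit to it. O3 carries the negative charge and sits on C8. C2 is a methylene carbon between Br4 and the fluorinated benzene ring. So O3-C2 forms and C2-Br4 breaks. That is my whole list of drawn changes.

Now the forecaster's line, one step at a time. It reasoned that the charge on O3 would spread into the ring system with its two nitrogens and into the neighbouring oxadiazole ring. It concluded that the oxygen would be a weak, stabilised anion. That should make the barrier higher than for a hard, localised oxide. Help should come from the benzene ring at C2, which would conjugate with the orbital developing there. The forecaster argued that contact between the partners would be partly given up at the saddle point. It guessed one barrier from these points. It expected C2-Br4 to be stretched at the transition state. It expected O3-C2 to be well longer there than in the product. Both distances should be long, since substitution at a benzylic carbon should give a somewhat loose transition state.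

I have the expectations. Now the calculation. A neural network potential named OrbMol v2 yielded both geometries and energies. The measure is gas-phase free energy (Grimme's treatment of low modes, 298 K, 1 atm), from the partners' complex, where nothing else is named.

I take the energy first. The climb comes out as a 14.9 kcal/mol barrier. The blind forecast of 16.0 kcal/mol for the barrier was 1.1 kcal/mol too high. The barrier is that of one starting conformer.

Next, the bonds. GFN2-xTB gave both the charges and the Wiberg bond orders.

I begin with the bond that breaks. The reactant side shows C2-Br4 of length 1.99 Å at the path's reactant end. The saddle point shows C2-Br4 of length 2.51 Å in the transition structure. The guess of 2.36 Å for C2-Br4 was 0.15 Å too short. The same picture carries a bond order of 0.47 for C2-Br4.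

I check the ring side of the oxygen too. In that picture I read a bond order of 1.40 for O3-C8.

Now the two partners. The substrate has given up charge at the saddle point. The fluorobenzyl bromide has taken up charge at the transition state.

One bond remains, the one that forms. The saddle point gives it a bond order of 0.29 for O3-C2 in the transition structure. In the product I find O3-C2 at 1.45 Å at the path's end. The transition state itself has O3-C2 of length 2.03 Å in the transition state. The guess of 2.02 Å for O3-C2 ended up 0.01 Å too short. The potential approximates ωB97M-V/def2-TZVPD.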